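`C/[N:8]=[C:9](\N)[CH:7](O)[C:6]#N`

Let me work this one through slowly. I begin with the ring in which the bonds change: at the saddle point the reacting atoms C6, C7, C9 and N8 form a ring of four atoms. I keep that ring in mind and go back to the starting structure.

The reactant is `C/[N:8]=[C:9](\N)[CH:7](O)[C:6]#N`. C7 carries a hydroxyl group and the cyano carbon C6. C7 is joined to C9. C9 carries an amino group and is doubly bonded to N8. N8 carries a methyl group.

The product is `C[N:8]([C:6]#N)/[C:9](N)=[CH:7]/O`. Now the cyano carbon sits on N8. So the cyano group has moved from carbon to nitrogen, across C9.

I write down the bond changes one at a time. N8-C6 forms. C7-C6 breaks. C7-C9 rises to a double bond. C9-N8 drops to a single bond. That makes one new bond, one lost bond, and two bonds that trade their order. I am satisfied with that count.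

Now the questions. How high is the barrier for this shift of the cyano group? Where does the product lie in energy against the reactant? And what does each level say for the same structures?

I need a convention before any energy: energies are given in electronic energy at B3LYP-D3(BJ)/def2-SVP in the gas phase, unless something else is named, and a barrier is counted from the minimum at the reactant end of the path.

I start with the level of the geometry itself, for which the calculation finds a barrier in electronic energy above the minimum at the reactant end of the path at B3LYP-D3(BJ)/def2-SVP in the gas phase that comes to 54.0 kcal/mol. For the two ends of the path I note a reaction energy in electronic energy between the minima at the two ends of the path at B3LYP-D3(BJ)/def2-SVP in the gas phase that comes to 10.2 kcal/mol.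

Next I turn to the second level in the set. On the same geometries I obtain a barrier in electronic energy above the minimum at the reactant end of the path at B3LYP/def2-SVP//B3LYP-D3(BJ)/def2-SVP in the gas phase that comes to 54.0 kcal/mol. I put that beside the starting value: at B3LYP-D3(BJ)/def2-SVP, in electronic energy, the D3(BJ) dispersion term moves the barrier, counted from the minimum at the reactant end of the path, by 0.0 kcal/mol, which counts as about the same. The product end comes with a reaction energy in electronic energy between the minima at the two ends of the path at B3LYP/def2-SVP//B3LYP-D3(BJ)/def2-SVP in the gas phase that comes to 10.4 kcal/mol.

Then the third level in the set, again on the same geometries. Here I get a barrier in electronic energy above the minimum at the reactant end of the path at ωB97M-V/def2-TZVP//B3LYP-D3(BJ)/def2-SVP in the gas phase that comes to 58.2 kcal/mol. The reaction energy belongs next to it, and I read a reaction energy in electronic energy between the minima at the two ends of the path at ωB97M-V/def2-TZVP//B3LYP-D3(BJ)/def2-SVP in the gas phase that comes to 13.1 kcal/mol.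

What is left is the shift of the barrier against the level I began with: set against B3LYP-D3(BJ)/def2-SVP, ωB97M-V/def2-TZVP//B3LYP-D3(BJ)/def2-SVP raises the barrier, counted from the minimum at the reactant end of the path, by 4.1 kcal/mol, both in electronic energy in the gas phase.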